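On seeing the structures, the forecaster thought of the ends: which end of one molecule should meet which end of the other? I write the reaction down and read it: `COC(=O)[C:9]#[N+:5][N-:6]C.CCO[C:1]#[CH:2]>>CCO[c:1]1[c:9](C(=O)OC)[n:5][n:6](C)[cH:2]1`.

As drawn, from left to right, this step is a 1,3-dipolar cycloaddition of a nitrile imine to an alkyne.

Partner A is `C[N-:6][N+:5]#[C:9]C(=O)OC`, which bears N5, N6 and C9, and partner B is `[CH:2]#[C:1]OCC`, which bears C1 and C2.

I go through the atoms one at a time. N5 stands between C9 and N6. C9 carries the ester group. N6 carries the methyl group and the formal negative charge. C1 and C2 are the two alkyne carbons. C1 carries the ethoxy group and C2 carries a hydrogen. Two bonds must form: C9-C1 and N6-C2. The product holds a ring of five atoms: C1, C9, N5, N6 and C2. All three groups stay where they are. So the carbon with the ester group meets the carbon with the ethoxy group, and the nitrogen with the methyl group meets the carbon with the hydrogen.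

Now the forecaster's reasoning, step by step. The forecaster reasoned that the ester group would make C9 the electrophilic end. It reasoned that N6 would be the nucleophilic end. The forecaster expected the ethoxy oxygen to make C2 electron-rich and to leave C1 relatively electron-poor. It concluded that this pairing would be poorly matched, which should raise the barrier somewhat. The forecaster judged that a reactive dipole and an alkyne activated by oxygen should still keep the barrier in check.

Then the lengths. The forecaster reasoned that the ester on C9 and the ethoxy group on C1 would make C9-C1 the harder contact, so it should be the longer of the two forming bonds. It expected N6-C2 to the unsubstituted carbon to be a little shorter. The forecaster reasoned that a reactive dipole and a strongly exothermic ring closure would place the transition state early with both new bonds still long.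

The expectations stop here. I turn to the calculation, and before any energy I fix the ground. The level is B3LYP-D3(BJ)/def2-TZVP//B3LYP-D3(BJ)/def2-SVP in the gas phase, the energies are given in electronic energy and a barrier is counted from the separated molecules, unless something else is named. The path has a single stage. I begin with the whole step, which comes to a reaction energy of -106.6 kcal/mol in electronic energy between the separate, relaxed molecules of the two sides at B3LYP-D3(BJ)/def2-TZVP//B3LYP-D3(BJ)/def2-SVP in the gas phase.

Next, the orbitals that face each other across the two partners. The gap from the HOMO of partner A to the LUMO of partner B at B3LYP-D3(BJ)/def2-SVP, 7.9 eV, is larger than the gap from the HOMO of partner B to the LUMO of partner A at B3LYP-D3(BJ)/def2-SVP, 5.3 eV.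

How is the climb built? I split it into what each partner pays and what the two get back. The 10.3 kcal/mol of electronic energy to distort partner A, the 6.3 kcal/mol of electronic energy to distort partner B and the electronic interaction energy of -10.7 kcal/mol between them add up to the barrier of 5.9 kcal/mol in electronic energy above the separated molecules at B3LYP-D3(BJ)/def2-SVP in the gas phase. I compare the two payments. The electronic distortion energy of partner A at B3LYP-D3(BJ)/def2-SVP in the gas phase, 10.3 kcal/mol, is larger than that of partner B, 6.3 kcal/mol.

Now the number I have been working toward. The calculation arrives at a barrier that comes to 9.0 kcal/mol in electronic energy above the separated molecules at B3LYP-D3(BJ)/def2-TZVP//B3LYP-D3(BJ)/def2-SVP in the gas phase. The blind forecast of 13.0 kcal/mol for the barrier in electronic energy above the separated molecules at B3LYP-D3(BJ)/def2-TZVP//B3LYP-D3(BJ)/def2-SVP in the gas phase lies 4.0 kcal/mol over the calculated value.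

I move on to the geometry of the saddle point, starting with the bond between the two substituted carbons. The optimised structure has C9-C1 at 2.22 Å at the transition state. The forecast of 2.35 Å for C9-C1 is 0.13 Å longer than the calculated value and counts as a hit.

The nitrogen end comes next. Here the computed structure has N6-C2 at 2.56 Å. The forecast of 2.22 Å for N6-C2 is 0.34 Å shorter than the calculated value. The guess that C9-C1 would be the longer of the two forming bonds does not hold: it is the shorter.

How far have the bonds come? I need one convention for that. Bond orders are Wiberg bond orders in the IAO basis and charges are IAO charges, at B3LYP-D3(BJ)/def2-SVP. The two new contacts show C9-C1 with a bond order of 0.24 at the transition state and N6-C2 with a bond order of 0.17. Inside the partners I check N5-N6 with a bond order of 1.53, C9-N5 with a bond order of 2.00 and C1-C2 with a bond order of 2.52. I put the new contacts on a scale. C9-C1 has covered 19% of the way to its product bond order. N6-C2 has covered 14% of the way to its product bond order. The two forming bonds have made 16% of their change in bond order on average.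

I also check the charge between the partners. Partner A has given up 0.04 e of charge at the transition state, and partner B has taken up 0.04 e of charge at the transition state.

That leaves the look of the transition state: the blind forecast that the transition state would be early holds: this is an early transition state.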